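The forecaster could see the two drawn structures, `Fc1ccc(/[CH:8]=[CH:6]/[CH2:2][O:5][C:3]#[N:7])cc1` and `Fc1ccc([C@@H:8]([N:7]=[C:3]=[O:5])[CH:6]=[CH2:2])cc1`, the list of bonds that change, and the method that was to be applied. No energy, no distance and no bond order from the calculation was at hand.

What do the drawings alone say? The cyanate group hangs by O5 on the methylene carbon C2. C2 is joined to C6, and C6 carries a double bond to C8, the carbon that bears the fluorophenyl ring. In the product the nitrogen N7 sits on C8, and the group has become an isocyanate. N7-C8 forms and O5-C2 breaks. The six atoms N7, C3, O5, C2, C6 and C8 make up the ring through which this happens.

How high did the forecaster think the climb would be? The forecaster reasoned that a shift of this kind should be easy, with a nitrogen end expected to attack readily and an allylic carbon-oxygen bond expected to give way readily. It reasoned that the aryl ring would lose its conjugation with the alkene, and that this should make the step somewhat harder. The forecaster thought that the gain on going to the isocyanate would keep the barrier within bounds.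

What geometry did it picture? The forecaster expected positive charge at C8 to be supported by the aryl ring, and it expected the breaking bond to be advanced while the forming bond would still be long. The forecaster judged that breaking and forming would roughly balance, and that both partial bonds would be developed in an ordinary six-membered ring. A central transition state was what it guessed.

Now the geometry of the saddle point. The optimised structure has N7-C8 measuring 2.53 Å at the transition state. On this forming bond, the forecast of 2.25 Å for N7-C8 was 0.28 Å too short. For comparison, the finished bond appears as N7-C8 measuring 1.45 Å at the product end of the path.

The bond to oxygen comes next. It starts as O5-C2 measuring 1.48 Å at the reactant end of the path, and the saddle point shows O5-C2 measuring 2.10 Å at the transition state. The forecast of 1.95 Å for O5-C2 was 0.15 Å too short, which counts as a hit.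

How high is the saddle point? A word on conventions: energies are given in electronic energy with zero-point energy at PBE0-D3(BJ)/def2-TZVP//B3LYP-D3(BJ)/def2-SVP in the gas phase, unless something else is named, and a barrier is counted from the reactant at its lowest located minimum. The calculation finds a 12.9 kcal/mol barrier in electronic energy with zero-point energy above the reactant at its lowest located minimum at PBE0-D3(BJ)/def2-TZVP//B3LYP-D3(BJ)/def2-SVP in the gas phase. As for the height, the blind forecast of 23.0 kcal/mol for the barrier in electronic energy with zero-point energy above the reactant at its lowest located minimum at PBE0-D3(BJ)/def2-TZVP//B3LYP-D3(BJ)/def2-SVP in the gas phase was 10.1 kcal/mol too high.

Where along the change does the saddle point lie? Here by bond order is meant the Wiberg bond order in the IAO basis, by charge the IAO charge, at B3LYP-D3(BJ)/def2-SVP. By that count O5-C2 has covered 65% of the way to its product bond order at the transition state, while N7-C8 has covered 15% of the way to its product bond order. Further, on average the two forming and breaking bonds stand at 40% of their change in bond order. Regarding the position: the blind forecast that the transition state would be central does not hold: the transition state is early.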